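What could the forecaster see, and what could it not? It had the drawn structures, the bonds that change, the level and the medium. It had no number from any calculation. Drawn out, the reaction is `c1c(occ1)[C@H](C(NCc1cc(cc(c1)C(F)(F)F)C(F)(F)F)=O)[N:3](CCN(C)C)CCC[CH2:1][Br:5]>>c1c(CNC([C@H]([N+:3]2([CH2:1]CCC2)CCN(C)C)c2ccco2)=O)cc(C(F)(F)F)cc1C(F)(F)F.[Br-:5]`. The drawing shows a displacement of bromide by an amine of the same chain, which closes a ring.

C1 is the carbon that carries Br5, at the end of a four-carbon chain on N3. N3-C1 forms and C1-Br5 breaks. In the product a five-membered ring carries the positive nitrogen, and bromide stands apart from it.

What has to be known? Three things: the height of the barrier and the two changing lengths at the saddle point.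

On the barrier, the forecaster reasoned that charge would separate in this step. In the gas phase nothing would ease the developing ions. It expected the tether to hold N3 near C1, and it expected bromide to leave readily. The forecaster judged N3 a weakened nucleophile, hindered by the amide carbonyl and the furan ring on the branched carbon next to it. It reasoned that these factors would offset one another only in part.

On the geometry, the forecaster reasoned that C1-Br5 would have to stretch considerably in the gas phase to reach the charge-separated form. N3-C1 was thought to remain clearly longer than a normal ammonium bond.

What does the calculation say to each of these?

A neural network potential named OrbMol v2 supplied both geometries and energies. Gas-phase free energy (Grimme's treatment of low modes, at 298 K and 1 atm) is meant, counted from the starting minimum.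

How large is the barrier? The step faces a 29.2 kcal/mol barrier. The blind guess of 24.0 kcal/mol for the barrier came out 5.2 kcal/mol too low. The path was traced from one initial conformer.

And how do the two sides compare? Next comes a reaction energy of 20.0 kcal/mol between the path's two minima, with the products together as an ion pair.

How far has each bond changed at the saddle point? Wiberg bond orders come from GFN2-xTB. The computed structure shows a C1-Br5 bond order of 0.48 in the transition structure beside an N3-C1 bond order of 0.38.

That leaves the lengths. Take the bond that breaks: the computed structures have C1-Br5 at 1.96 Å at the reactant end and C1-Br5 at 2.60 Å at the saddle point. The forecast of 2.55 Å for C1-Br5 came out 0.05 Å too short.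

Now take the bond that forms, where the computation returns N3-C1 measuring 1.55 Å at the product end of the path and N3-C1 at 1.98 Å at the saddle point. The forecast of 2.10 Å for N3-C1 lay 0.12 Å too long. The potential imitates ωB97M-V in def2-TZVPD. The reaction energy is uphill only because nothing solvates the ions in the gas phase: in a polar solvent such a ring closure runs downhill, to the ammonium salt.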